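How far along its path does the saddle point of this step lie, and where does that stand among the steps of its class?

Begin at the reactant end of the path, before any bond has started to change. Two separate molecules stand there, and the whole step reads `COC(=O)[N-:8]/[N+:9](C)=[N:1]/C.CC(=O)[C:6]#[CH:3]>>COC(=O)[N:8]1[N:9](C)[N:1](C)[CH:3]=[C:6]1C(C)=O`. The step drawn here, read from left to right, is a 1,3-dipolar cycloaddition of an azimine to an alkyne.

Take the azimine `COC(=O)[N-:8]/[N+:9](C)=[N:1]/C` atom by atom. It holds a chain of three nitrogen atoms: N8, N9 and N1. N8, at one end of the chain, carries the formal negative charge and the methoxycarbonyl group, whose carbonyl carbon is bonded directly to it. N9, in the middle, carries the formal positive charge and a methyl group. N1, at the other end, carries a methyl group of its own. N1 is joined to N9 by a double bond, and N8 is joined to N9 by a single bond.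

Now the alkyne `CC(=O)[C:6]#[CH:3]`. Its reacting atoms are the two carbons of the triple bond, C3 and C6. C3 is the terminal carbon and bears one hydrogen. C6 bears an acetyl group, with the ketone carbonyl carbon bonded directly to it.

Next, read across to the product `COC(=O)[N:8]1[N:9](C)[N:1](C)[CH:3]=[C:6]1C(C)=O` and compare each reacting atom with where it started. N1 has gained C3 as a neighbour: the new bond N1-C3 forms. At the other end of the chain, the new bond N8-C6 forms. N1-N9 drops to a single bond. C3-C6 drops from a triple to a double bond. Nothing is lost from either molecule, and every atom of both reactants stands in the product. N8 is still bonded to N9, and the formal charges of the azimine are gone from the drawing.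

The product holds a five-membered ring of three nitrogen atoms and two carbon atoms. Each reacting atom keeps the group it came with. The methoxycarbonyl group stays on N8 and the acetyl group on C6, and N8 and C6 are now neighbours in the ring. The two methyl groups stay on N9 and N1, which are neighbours as well, and C3 keeps its hydrogen.

At B3LYP-D3(BJ)/def2-SVP in the gas phase: electronic energies, counted from the complex of the two partners; a bond's progress is the share made of its change in Wiberg bond order between the path's two ends. 12.3 kcal/mol up to the saddle point, -56.4 kcal/mol from end to end of the path. The saddle point in numbers: N1-C3 1.95 Å (bond order 0.44) and N8-C6 2.38 Å (bond order 0.20). On the mean the two forming bonds have come 28% of their way at the saddle point; the 158 steps of its class computed alike show a median of 30%, eight of ten between 28% and 32%: this step lies at the lower edge of that span. These steps split at their median reaction energy, -51.5 kcal/mol: the more downhill half has its saddle points at a median of 29%, the other half at 30%: in this class the two halves do not part clearly; this step is of the more downhill half. Beside two other classes computed alike, from the most downhill on, each with its median reaction energy and the median of how far the bonds have come at its saddle points: this step's class, 158 steps: -51.5 kcal/mol, 30%; a 1,3-dipolar cycloaddition of a sulfine (a thiocarbonyl oxide) to an alkene, 299 steps: -30.6 kcal/mol, 37%; a [2+2] cycloreversion of a beta-lactone to a ketene and a carbonyl compound, 143 steps: +25.4 kcal/mol, 62%. At the more reliable ωB97M-V/def2-TZVP the median reaction energy for the 1,3-dipolar cycloaddition of a sulfine to an alkene would be about -27 kcal/mol in place of -30.6 kcal/mol.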